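The path begins at its reactant end, where no bond has started to change, and the reaction as drawn is `C[Si](C)(C)[C:3]1=[CH:2][CH2:8][S:5](=O)(=O)[CH2:9]1>>C[Si](C)(C)[C:3]([CH:2]=[CH2:8])=[CH2:9].O=[S:5]=O`. As drawn, from left to right, this step is a cheletropic loss of sulfur dioxide from a 3-sulfolene to a diene. The reactant `C[Si](C)(C)[C:3]1=[CH:2][CH2:8][S:5](=O)(=O)[CH2:9]1` is a five-membered ring of four carbon atoms and one sulfur atom. Going round it from the sulfur, S5 is bonded to the methylene carbon C8, C8 to the ring carbon C2, C2 to C3 by the one carbon-carbon double bond of the ring, C3 to the methylene carbon C9, and C9 back to S5. Besides C8 and C9, S5 carries two doubly bonded oxygen atoms. The one substituent on the ring carbons is a trimethylsilyl group, and it stands on C3, an alkene carbon that has no hydrogen. The other alkene carbon, C2, carries one hydrogen, and C8 and C9 carry two hydrogens each. The two carbons bonded to sulfur are therefore different as drawn: C8 has the hydrogen-bearing alkene carbon C2 as its neighbour, whereas C9 has the silyl-bearing alkene carbon C3 as its neighbour.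

Two bonds break in this step, C8-S5 and C9-S5, and these are the two bonds that tie the sulfur to the ring carbons. S5 leaves with its two oxygen atoms as `O=S=O`, so that its four neighbours in the ring become two. The four carbon atoms remain bonded as an open chain, running C8, C2, C3, C9, and this chain is the diene `C[Si](C)(C)[C:3]([CH:2]=[CH2:8])=[CH2:9]`. All three carbon-carbon connections of the chain are already present in the reactant, and what differs is their order. C8-C2 rises to a double bond. C3-C9 rises to a double bond. C2-C3 drops to a single bond. The trimethylsilyl group stays on C3, which is now an inner carbon of the diene, and C8 and C9 are its two methylene ends. C2 keeps its hydrogen, C8 and C9 keep theirs, and no hydrogen moves in the step.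

How far a bond has come means the share that it has made of its change in Wiberg bond order between the path's two ends; energies are electronic, at B3LYP-D3(BJ)/def2-SVP, in the gas phase, counted from the minimum at the reactant end of the path. 19.2 kcal/mol up to the saddle point, +1.9 kcal/mol from end to end of the path. The saddle point has C8-S5 at 2.43 Å (bond order 0.29) and C9-S5 at 2.21 Å (bond order 0.40). The 408 steps of its class, computed alike, have a median of 54% for how far the two breaking bonds have come at the saddle point, and eight of ten lie between 50% and 58%; here it is 55% on the mean: this step lies inside that span. Cut in two at their median reaction energy, +1.1 kcal/mol, these steps stand so: the half with the lower reaction energies has its saddle points at a median of 54%, the other half at 55%: within a point of each other: in this class the two halves do not part; this step is of the half with the higher reaction energies. Taken class by class, 87 classes computed alike: the classes' saddle points lie at a median of 27% in the third with the most downhill median reaction energies (-107.9 kcal/mol to -31.5 kcal/mol), 39% in the middle third, 51% in the third at the uphill end (-9.5 kcal/mol to +39.7 kcal/mol); this step's class, at +1.1 kcal/mol, belongs to the last third; for related steps textbooks know this direction, the more downhill the earlier the saddle point, as the Hammond postulate. Eight of ten or more of the steps of this step's class keep within 4 points of its median; allow for as much on a next step of the class. The def2-SVP basis is too small for the bonds of oxidised sulfur. With the geometries unchanged, a better level, ωB97M-V/def2-TZVP, gives this step a barrier of 34.5 kcal/mol and a reaction energy of +16.4 kcal/mol. At ωB97M-V/def2-TZVP the median reaction energy for this step's class would be about +14 kcal/mol in place of +1.1 kcal/mol.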